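`C[Se@@:2](=[O:1])[C:7]1(C=O)CCCCC[CH2:6]1>>C[Se:2][OH:1].O=C[C:7]1=[CH:6]CCCCC1`

`C[Se@:2](=[O:1])[C:7]1(C#N)CCCCC[CH2:6]1>>C[Se:2][OH:1].N#C[C:7]1=[CH:6]CCCCC1`

The two reactions drawn here belong to one class: read from left to right, each is a selenoxide syn elimination.

One group separates the two structures: the formyl member carries a formyl group on C7, and the cyano member carries a cyano group on the same atom. The rest of the drawing is common to both, apart from the opposite configuration at Se2, which has no effect on the barriers. Each reactant is a selenoxide built on a ring of seven carbon atoms. C7 is a ring carbon that bears the changed group and the selenium atom Se2, and Se2 also holds a methyl group and a doubly bonded oxygen, O1. C6 is the ring neighbour of C7 and bears H6, the hydrogen that moves.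

In both reactions, H6-O1 forms, H6-C6 breaks and C7-Se2 breaks. C6-C7 rises to a double bond, and Se2-O1 drops to a single bond. O1, Se2, C7, C6 and H6 form a ring of five atoms at the transition state. The changed group stands directly on C7, a reacting atom, and its own bonds are drawn alike on both sides of the reaction.

The selenium product is common to both reactions: Se2 holds the methyl group and O1, and O1 holds the former H6. The other product is a cycloheptene with its double bond at C6-C7, and C7 keeps the formyl group in the formyl member and the cyano group in the cyano member.

The kind of energy and the medium stay the same throughout: electronic energy, in the gas phase; the geometries come from B3LYP-D3(BJ)/def2-SVP for both levels; either member's barrier starts from the reactant at its lowest located minimum; two barriers that lie 1.0 kcal/mol or less apart count as too close to call.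

At B3LYP-D3(BJ)/def2-SVP one finds a barrier of 8.5 kcal/mol for the formyl member and of 12.5 kcal/mol for the cyano member; the formyl member's is the lower by 4.0 kcal/mol.

At B3LYP-D3(BJ)/def2-TZVP the calculation gives 11.3 kcal/mol for the formyl member and 16.0 kcal/mol for the cyano member; the gap is 4.7 kcal/mol, and the lower barrier is the formyl member's.

Going from B3LYP-D3(BJ)/def2-SVP to B3LYP-D3(BJ)/def2-TZVP, the barrier of the formyl member moves by +2.8 kcal/mol, that of the cyano member by +3.5 kcal/mol; the gap between the two, counted as the cyano member's barrier less the formyl member's, changes from +4.0 kcal/mol to +4.7 kcal/mol, by 0.7 kcal/mol.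

Taking the counted pairs of the class together, 77 pairs of 81 reactions, a single barrier moves by a median of 2.5 kcal/mol, the gap of a pair by a median of 0.5 kcal/mol, signs left aside; eight of ten gaps stay within 1.2 kcal/mol; of the 60 pairs whose gap is called at B3LYP-D3(BJ)/def2-SVP, the order at B3LYP-D3(BJ)/def2-TZVP is the same in 50, the reverse in 1 and too close to call in 9; this pair is one of those counted.

For a further pair of this class, the estimate of the gap at B3LYP-D3(BJ)/def2-TZVP is the gap at B3LYP-D3(BJ)/def2-SVP, to within 1.2 kcal/mol in eight cases of ten; the barriers themselves move at least twice as far: 2.5 kcal/mol in the median against 0.5 kcal/mol; how true either level is lies outside these numbers.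

Worked on this pair: a move of 0.7 kcal/mol, within the allowance of 1.2 kcal/mol; the formyl member has the lower barrier at B3LYP-D3(BJ)/def2-SVP and at B3LYP-D3(BJ)/def2-TZVP alike: the order holds.

How often such an estimate holds was counted on some computed cases of the class; for further cases it may hold less often.

With the geometries unchanged, a better level, ωB97M-V/def2-TZVP, gives barriers of 19.7 kcal/mol for the formyl member and 23.1 kcal/mol for the cyano member.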